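A: Take `C[C@H:7](Br)[C:9](=[O:4])[CH:1]=[N+:6]=[N-:5]` and `CCO[C@@H:7](C)[C:9](=O)[CH:1]=[N+:6]=[N-:5]`. In each, C9 is the carbonyl carbon, C1 carries the diazo group, and C7 is bonded to C9 and bears a methyl group. The one difference is the other group on C7: bromine in the bromo member, an ethoxy group in the ethoxy member.

B: Which bonds change?

A: C7-C1 forms, C7-C9 breaks and C1-N6 breaks, leaving dinitrogen and a ketene with C9 at its centre. The varied group sits on C7, the atom that trades one bond for another.

B: What would one expect from that?

A: The forecaster reasoned that C7 would carry some electron deficiency at the transition state. Lone pairs on the ethoxy oxygen should feed that centre, while bromine should withdraw density from it. The ethoxy member should then have the lower barrier. The forecaster guessed the width of the gap between the two barriers as well. Barriers are counted from the reactant at its lowest located minimum; unless something else is named they are given in electronic energy, in the gas phase, at ωB97M-V/def2-TZVP//B3LYP-D3(BJ)/def2-SVP. The blind forecast that the ethoxy member would have the lower barrier does not hold: the barrier in electronic energy above the reactant at its lowest located minimum at ωB97M-V/def2-TZVP//B3LYP-D3(BJ)/def2-SVP in the gas phase for the ethoxy member, 38.2 kcal/mol, is higher than that for the bromo member, 35.2 kcal/mol. As for the width of the gap, the blind forecast of 3.0 kcal/mol for the gap by which the ethoxy member would lie below the other, both barriers taken in electronic energy above the reactant at its lowest located minimum at ωB97M-V/def2-TZVP//B3LYP-D3(BJ)/def2-SVP in the gas phase, came out 6.0 kcal/mol too large.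

B: What does the change on C7 do to the barrier?

A: The barrier in electronic energy above the reactant at its lowest located minimum at ωB97M-V/def2-TZVP//B3LYP-D3(BJ)/def2-SVP in the gas phase of the bromo member lies 3.0 kcal/mol below that of the ethoxy member.

B: Then the transition states. Start with the bond that C7 gains: what length does C7-C1 have?

A: C7-C1 at the transition state of the bromo member, 2.20 Å, is shorter than that bond at the transition state of the ethoxy member, 2.27 Å.

B: And C1-N6, the bond to the departing nitrogen?

A: C1-N6 at the transition state of the bromo member, 2.19 Å, is longer than that bond at the transition state of the ethoxy member, 2.06 Å.

B: What about C7-C9, the bond that C7 gives up?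

A: The optimised structures have C7-C9 at 1.62 Å at the transition state of the bromo member and C7-C9 at 1.65 Å at the transition state of the ethoxy member.

B: And inside each member, bond against bond?

A: The bond orders are of Wiberg's kind, in the IAO basis, at B3LYP-D3(BJ)/def2-SVP. At the transition state of the bromo member, C7-C1 is less advanced than C1-N6, and at the transition state of the bromo member, C1-N6 is further along than C7-C9. At the transition state of the bromo member, C7-C9 and C7-C1 are about equally far along. For the other member, C1-N6 is further along than C7-C1 at the transition state of the ethoxy member, and C1-N6 is further along than C7-C9 at the transition state of the ethoxy member.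

B: And the three bonds taken at once?

A: The two members are about the same in the mean share of their change in bond order that the three forming and breaking bonds have made and the synchronicity, all at the transition state.

B: Where does the step end?

A: The reaction energy in electronic energy between the separate, relaxed molecules of the two sides at ωB97M-V/def2-TZVP//B3LYP-D3(BJ)/def2-SVP in the gas phase for the ethoxy member, -33.6 kcal/mol, and that for the bromo member, -34.3 kcal/mol, are about the same.

B: And the barriers at the level of the geometries?

A: The barrier in electronic energy above the reactant at its lowest located minimum at B3LYP-D3(BJ)/def2-SVP in the gas phase for the ethoxy member, 44.9 kcal/mol, and that for the bromo member, 45.4 kcal/mol, are about the same.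

B: Does the barrier go along with the C7-C1 distance at the transition state here?

A: In this pair the lower barrier in electronic energy above the reactant at its lowest located minimum at ωB97M-V/def2-TZVP//B3LYP-D3(BJ)/def2-SVP in the gas phase goes with the shorter C7-C1 distance at the transition state.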